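Question: for the step `Fc1ccccc1[C:5]#[N+:7][S-:6].N#CC[CH:2]=[CH2:3]>>N#CC[C@@H:2]1[S:6][N:7]=[C:5](c2ccccc2F)[CH2:3]1`, what is "the barrier", and how many numbers can that one saddle point carry?

Two bonds have to be made, C5-C3 and S6-C2, and no bond in the drawing breaks. In the same step C3-C2 drops to a single bond, and C5-N7, drawn triple on the left, is drawn double on the right. In the left-hand partner N7 carries the formal positive charge and S6 the formal negative one, while C5 bears a phenyl ring with fluorine in the ortho position. In the alkene, C2 bears the cyanomethyl group and C3 is the methylene end. So S6 goes to the substituted carbon and C5 goes to the methylene end. The product holds a ring of five atoms: one sulfur, one nitrogen and three carbons.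

The step drawn here, read from left to right, is a 1,3-dipolar cycloaddition of a nitrile sulfide to an alkene.

Three things stay open. From which starting point is the barrier counted? What do other levels make of the same saddle point? What does a continuum medium do to it?

What follows is electronic energy at ωB97M-V/def2-TZVP on geometries from B3LYP-D3(BJ)/def2-SVP in the gas phase wherever nothing else is named, with each barrier counted from the separated molecules. The calculation gives a barrier in electronic energy above the separated molecules at ωB97M-V/def2-TZVP//B3LYP-D3(BJ)/def2-SVP in the gas phase that comes to 9.1 kcal/mol.

Now the starting point. Beside the separated molecules stands the complex of the two partners as a second zero. The same saddle point also carries a barrier in electronic energy above the complex of the two partners at ωB97M-V/def2-TZVP//B3LYP-D3(BJ)/def2-SVP in the gas phase that comes to 14.2 kcal/mol. How far apart do the two zeros lie on the level that made the geometries? Counted from the complex of the two partners the barrier in electronic energy at B3LYP-D3(BJ)/def2-SVP in the gas phase is 7.3 kcal/mol higher than counted from the separated molecules. Keep basis-set superposition in mind: with a double-zeta basis, partners that sit close use each other's basis functions, so the complex and the saddle point both come out a few kcal/mol too low relative to the separated molecules.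

Next comes the level. The geometries now stay fixed, and only the method for the energy is exchanged. Side by side, the barrier in electronic energy above the separated molecules in the gas phase, always with the saddle point and the minima on both sides as optimised at B3LYP-D3(BJ)/def2-SVP, comes to 4.9 kcal/mol at B3LYP-D3(BJ)/def2-SVP, 9.4 kcal/mol at M06-2X/6-311+G(d,p), 8.6 kcal/mol at ωB97X-D/def2-SVP and 9.1 kcal/mol at ωB97M-V/def2-TZVP. Taken one at a time, going from B3LYP-D3(BJ)/def2-SVP to M06-2X/6-311+G(d,p)//B3LYP-D3(BJ)/def2-SVP, in electronic energy in the gas phase, raises the barrier, counted from the separated molecules, by 4.5 kcal/mol. In the same way, going from B3LYP-D3(BJ)/def2-SVP to ωB97X-D/def2-SVP//B3LYP-D3(BJ)/def2-SVP, in electronic energy in the gas phase, raises the barrier, counted from the separated molecules, by 3.7 kcal/mol.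

The medium comes last, with two continuum models for each of two solvents. Going from the gas phase to a conductor-like polarizable continuum model of acetonitrile at B3LYP-D3(BJ)/def2-SVP, in electronic energy, raises the barrier, counted from the separated molecules, by 2.0 kcal/mol, and going from the gas phase to the SMD (solvation model based on density) continuum model of acetonitrile at B3LYP-D3(BJ)/def2-SVP, in electronic energy, raises the barrier, counted from the separated molecules, by 2.1 kcal/mol. Going from the gas phase to a conductor-like polarizable continuum model of toluene at B3LYP-D3(BJ)/def2-SVP, in electronic energy, moves the barrier, counted from the separated molecules, by 1.0 kcal/mol, which counts as about the same, and going from the gas phase to the SMD (solvation model based on density) continuum model of toluene at B3LYP-D3(BJ)/def2-SVP, in electronic energy, raises the barrier, counted from the separated molecules, by 1.7 kcal/mol.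

Where does the step lead? The path ends with a -46.1 kcal/mol reaction energy in electronic energy between the minima at the two ends of the path at ωB97M-V/def2-TZVP//B3LYP-D3(BJ)/def2-SVP in the gas phase. The same path has a -35.8 kcal/mol reaction energy in electronic energy between the minima at the two ends of the path at B3LYP-D3(BJ)/def2-SVP in the gas phase.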